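I start with what is drawn. The open chain is `C/[N:2]=[C:9](\N)[CH:8]=[C:3]=N`. N2 carries a methyl group and is doubly bonded to C9. C9 also carries an amino group and is singly bonded to C8. C8 bears one hydrogen and is doubly bonded to C3. C3 is in turn doubly bonded to a terminal nitrogen that has one hydrogen. The chain N2, C9, C8, C3 has four atoms, and its two ends are free to meet.

Now the product, `[H]/N=[C:3]1\[N:2](C)[C:9](N)=[CH:8]1`. The bond N2-C3 forms. That closes a ring of four atoms. Inside that ring C9-N2 drops to a single bond. The bond C9-C8 rises to a double bond. The bond C8-C3 drops to a single bond. The outer carbon-nitrogen double bond on C3 is drawn unchanged. The methyl group stays on N2 and the amino group stays on C9.

What would one expect from this alone? The forecaster reasoned that C3 should take up an incoming lone pair readily and that the methyl-bearing N2 should deliver one well. It reasoned that the amino group on C9 should help the new double bond along. Against this, the forecaster thought that the small ring would force the angles at C3, C8 and C9 away from their usual values, and it thought that this cost should outweigh the help. The barrier was guessed on that balance. The forecaster argued that the cost would be paid as the ring tightens, so the transition state should look like the closed ring. It reasoned that nothing would separate the attack from the shift of the double bonds, so the path should run smoothly.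

Now I walk the path. I fix my conventions: the level is B3LYP-D3(BJ)/def2-SVP in the gas phase and the energies are given in electronic energy, unless something else is named; a barrier is counted from the minimum at the reactant end of the path. One more: by bond order is meant the Wiberg bond order in the IAO basis.

I watch the gap between the two chain ends. In the calculation, at 24% of the stretch of the path in which the bonds change the electronic energy at B3LYP-D3(BJ)/def2-SVP in the gas phase is 16.4 kcal/mol above the minimum at the reactant end of the path, with N2-C3 at 2.20 Å (bond order 0.19).

Next I want the top of the profile. The saddle point stands at a barrier of 20.4 kcal/mol in electronic energy above the minimum at the reactant end of the path at B3LYP-D3(BJ)/def2-SVP in the gas phase. Single points on the same geometries give a barrier of 22.8 kcal/mol in electronic energy above the minimum at the reactant end of the path at ωB97M-V/def2-TZVP//B3LYP-D3(BJ)/def2-SVP in the gas phase. On the height, the blind forecast of 28.0 kcal/mol for the barrier in electronic energy above the minimum at the reactant end of the path at B3LYP-D3(BJ)/def2-SVP in the gas phase was 7.6 kcal/mol too high.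

Where does the top lie along the path? The transition state comes at 49% of the stretch of the path in which the bonds change. As for its position, the blind forecast that the transition state would be late does not hold: judged by how far the bond changes have come, the transition state is central.

I go on to the product end and look at the same bond again. There, at 98% of the stretch of the path in which the bonds change the electronic energy at B3LYP-D3(BJ)/def2-SVP in the gas phase is 10.8 kcal/mol above the minimum at the reactant end of the path, with N2-C3 at 1.56 Å (bond order 0.86).

One question is left, the shape of the profile. The blind forecast that the path would run in one stage holds: the path has a single stage.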